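Start with what is drawn. The reactant `C/[CH:8]=[CH:7]\[CH2:1][O:5]/[CH:9]=[CH:3]/OC(F)(F)F` is an allyl vinyl ether. C8 carries a methyl group, and C7 links it to the methylene carbon C1, which hangs on the ether oxygen O5. On the other side of O5 stand C9 and then C3, and C3 bears a trifluoromethoxy group. To reach the product `C[C@@H:8]([CH:7]=[CH2:1])[C@H:3](OC(F)(F)F)[CH:9]=[O:5]`, C3-C8 forms and O5-C1 breaks. C9-O5 rises to a double bond, giving an aldehyde, and C1-C7 rises to a double bond, giving a terminal alkene. C3-C9 drops to a single bond, and C7-C8 drops to a single bond. At the transition state the reacting atoms form a ring of six atoms, a chair.

How high is the climb, judged from the drawing alone? The forecaster reasoned that the oxygen substituent on C3 would ease the rearrangement by stabilising positive character next to the ether oxygen, but was mistaken about that stabilisation: C3 belongs to the enolate-like fragment, and positive character normally develops on the allyl fragment. It thought that the trifluoromethyl group would blunt this help. The methyl group on C8 was expected to stabilise the allyl end somewhat and to add some cost in the chair. The barrier should then come out moderately below that of the unsubstituted parent ether. For the reaction energy, the forecaster argued that the strong aldehyde carbonyl would make the step distinctly exothermic. It thought that the oxygen next to the aldehyde would add a small stabilisation, while it expected the lost conjugation of the ether oxygen with the alkene to cost something.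

A convention comes ahead of any value: energies are given in electronic energy at ωB97M-V/def2-TZVP//B3LYP-D3(BJ)/def2-SVP in the gas phase, unless something else is named, and a barrier is counted from the reactant at its lowest located minimum. For this saddle point the calculation gives a barrier in electronic energy above the reactant at its lowest located minimum at ωB97M-V/def2-TZVP//B3LYP-D3(BJ)/def2-SVP in the gas phase that comes to 29.6 kcal/mol. On the height of the climb, the blind forecast of 27.0 kcal/mol for the barrier in electronic energy above the reactant at its lowest located minimum at ωB97M-V/def2-TZVP//B3LYP-D3(BJ)/def2-SVP in the gas phase was 2.6 kcal/mol too low. The product side is reached with a reaction energy in electronic energy between the separate, relaxed molecules of the two sides at ωB97M-V/def2-TZVP//B3LYP-D3(BJ)/def2-SVP in the gas phase that comes to -20.5 kcal/mol. The blind forecast of -18.0 kcal/mol for the reaction energy in electronic energy between the separate, relaxed molecules of the two sides at ωB97M-V/def2-TZVP//B3LYP-D3(BJ)/def2-SVP in the gas phase was 2.5 kcal/mol too high.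

The same saddle point can be counted from another starting point. From there the computed path has a barrier in electronic energy above the minimum at the reactant end of the path at ωB97M-V/def2-TZVP//B3LYP-D3(BJ)/def2-SVP in the gas phase that comes to 28.3 kcal/mol.

Then there is the choice of level: with the saddle point and the minima on both sides kept as optimised at B3LYP-D3(BJ)/def2-SVP, the barrier in electronic energy above the reactant at its lowest located minimum in the gas phase comes to 23.0 kcal/mol at B3LYP-D3(BJ)/def2-SVP, 26.4 kcal/mol at PBE0-D3(BJ)/def2-SVP, 28.8 kcal/mol at ωB97X-D/6-311+G(d,p), 30.1 kcal/mol at ωB97X-D/def2-TZVP and 29.6 kcal/mol at ωB97M-V/def2-TZVP. Against the level of the geometry, in electronic energy in the gas phase, the change from B3LYP-D3(BJ)/def2-SVP to PBE0-D3(BJ)/def2-SVP//B3LYP-D3(BJ)/def2-SVP raises the barrier, counted from the reactant at its lowest located minimum, by 3.3 kcal/mol. Next, in electronic energy in the gas phase, the change from B3LYP-D3(BJ)/def2-SVP to ωB97X-D/6-311+G(d,p)//B3LYP-D3(BJ)/def2-SVP raises the barrier, counted from the reactant at its lowest located minimum, by 5.7 kcal/mol. With the other basis, in electronic energy in the gas phase, the change from B3LYP-D3(BJ)/def2-SVP to ωB97X-D/def2-TZVP//B3LYP-D3(BJ)/def2-SVP raises the barrier, counted from the reactant at its lowest located minimum, by 7.1 kcal/mol.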